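Which bonds change in the step `C/[N:1]=[CH:5]/[CH:8]=[CH:7]\[O:2][C:3](=O)c1c(F)c(F)c(F)c(F)c1F>>C[N:1](/[CH:5]=[CH:8]\[CH:7]=[O:2])[C:3](=O)c1c(F)c(F)c(F)c(F)c1F`, and what barrier does that step carry? N1 bears a methyl group and is double-bonded to C5, which carries one hydrogen. The carbonyl carbon C3 bears a doubly bonded oxygen and a pentafluorophenyl group, whose ring holds five fluorine atoms, and it is singly bonded to O2. The step drawn here, read from left to right, is a 1,5-shift of an acyl group from oxygen to nitrogen. The reactant is an imine at one end of a chain and an enol ester at the other. Three carbon atoms link the two ends: C5, C8 and C7, each with one hydrogen, and a double bond joins C8 to C7. O2 stands on C7 and joins that carbon to the acyl carbon C3, so O2 is the ester oxygen. N1 and C3 are unbonded in the reactant, with C5, C8, C7 and O2 lying between them along the chain. In this step N1-C3 forms as the new bond, and O2-C3 breaks. Four further bonds along the chain change their order. C5-C8 rises to a double bond, and C7-O2 rises to a double bond. N1-C5 drops to a single bond, and C8-C7 drops to a single bond. C3 keeps its doubly bonded oxygen and its pentafluorophenyl group, and N1 keeps its methyl group. The product is an amide at one end and an aldehyde at the other: N1 now bears the acyl carbon C3, and C7 is the aldehyde carbon, with O2 as its carbonyl oxygen. The geometries come from B3LYP-D3(BJ)/def2-SVP; the barriers, electronic energies in the gas phase, count from the reactant at its lowest located minimum. At B3LYP-D3(BJ)/def2-SVP this step's barrier is 9.7 kcal/mol, at B3LYP-D3(BJ)/def2-TZVP 12.2 kcal/mol: a move by +2.5 kcal/mol. The 64 steps of its class computed alike show +1.7 kcal/mol in the median for that change, eight of ten between +0.7 kcal/mol and +2.5 kcal/mol: this step lies at the upper edge of that span. Add the class's median to a barrier at B3LYP-D3(BJ)/def2-SVP: in eight of ten or more of these steps the sum lay within 1.0 kcal/mol of the barrier at B3LYP-D3(BJ)/def2-TZVP; on a next step of the class allow for as much. On this step itself 9.7 kcal/mol with the median added gives 11.4 kcal/mol, 0.8 kcal/mol from the 12.2 kcal/mol at B3LYP-D3(BJ)/def2-TZVP: within that allowance.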